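At the reactant end of the path stand two partners, a carbonyl oxide and an alcohol, with their bonds as drawn on the left of the arrow. The reaction is `ClC[C:8](CCl)=[O+:9][O-:5].CC[OH:3]>>CC[O:3][C:8](CCl)(CCl)[O:9][OH:5]`. The step drawn here, read from left to right, is an addition of the O-H bond of a single water or alcohol molecule across a carbonyl oxide, computed in the gas phase.

In the carbonyl oxide `ClC[C:8](CCl)=[O+:9][O-:5]`, C8 carries two identical chloromethyl groups and a double bond to O9. O9 bears the formal positive charge and is joined by a single bond to O5, which bears the formal negative charge. In the alcohol `CC[OH:3]`, O3 carries an ethyl group and H3. The product `CC[O:3][C:8](CCl)(CCl)[O:9][OH:5]` has C8 joined by single bonds to O3, to O9 and to both chloromethyl carbons, with O5 still attached to O9 and now carrying the former H3; it shows no formal charges.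

Set side by side, the two ends of the arrow fix what has to happen. Two bonds form and one breaks: C8-O3 forms, O5-H3 forms and O3-H3 breaks. H3 moves from O3 to O5. C8-O9 drops to a single bond. The ethyl group and the two chloromethyl groups stand unchanged on both sides of the arrow. What the drawing leaves open can be put as questions, and each has its place further on.

Two conventions apply from here. The setting, unless another is named: electronic energy, B3LYP-D3(BJ)/def2-SVP, the gas phase, with a barrier measured from the complex of the two partners. Bond orders are Wiberg bond orders in the IAO basis.

The distances to follow are those between C8 and O3, between O5 and H3, and within the O3-H3 bond. In the calculation, at 1% of the stretch of the path in which the bonds change, the electronic energy at B3LYP-D3(BJ)/def2-SVP in the gas phase is 6.1 kcal/mol above the complex of the two partners, with C8-O3 at 2.27 Å (bond order 0.12), O5-H3 at 1.80 Å (0.11), O3-H3 at 0.99 Å (0.76).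

Where on the path does the transition state lie? The transition state lies at 35% of the stretch of the path in which the bonds change. How high does it stand? In the calculation the climb comes out as an 8.0 kcal/mol barrier in electronic energy above the complex of the two partners at B3LYP-D3(BJ)/def2-SVP in the gas phase. Beside it stands a 6.8 kcal/mol barrier in electronic energy above the complex of the two partners at ωB97M-V/def2-TZVP//B3LYP-D3(BJ)/def2-SVP in the gas phase. How far have the bond changes come at that point? Judged by how far the bond changes have come at the transition state, 24% on average (under 40% early, over 60% late), the transition state is early; the per cent of the stretch says where it lies on the way, which is another measure. Along the path the bonds change in one stage.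

H3 is the atom that passes between the two oxygens. Do O5-H3 and O3-H3 change one after the other, or together? Along the path O5-H3 and O3-H3 change together. How do these two stand at the transition state? At the transition state, O5-H3 and O3-H3 are about equally far along. Where along the stretch does each of the three drawn bonds make its change? C8-O3 has made half of its change by 48% of the stretch of the path in which the bonds change, O5-H3 has made half of its change by 47% of that stretch, and O3-H3 has made half of its change by 48% of that stretch.

Beyond the transition state, C8, O3, O5 and H3 are again the atoms to read.  At 74% of the stretch of the path in which the bonds change, the electronic energy at B3LYP-D3(BJ)/def2-SVP in the gas phase is 12.9 kcal/mol below the complex of the two partners, with C8-O3 at 1.68 Å (bond order 0.75), O5-H3 at 1.00 Å (0.73), O3-H3 at 1.63 Å (0.14). From the point at 74% of that stretch the energy has 17.5 kcal/mol yet to fall to the minimum at the product end of the path. The calculation puts the step at a reaction energy of -30.4 kcal/mol in electronic energy between the minima at the two ends of the path at B3LYP-D3(BJ)/def2-SVP in the gas phase.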